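`F[C:3]([CH:1]=[CH2:9])=[CH2:8].O=C1OCC[C:5]1=[CH2:2]`

At the saddle point the reacting atoms C9, C1, C3, C8, C5 and C2 close a ring of six, in the endo arrangement. The whole step is `F[C:3]([CH:1]=[CH2:9])=[CH2:8].O=C1OCC[C:5]1=[CH2:2]>>O=C1OCC[C@@:5]12[CH2:8][C:3](F)=[CH:1][CH2:9][CH2:2]2`. The diene `F[C:3]([CH:1]=[CH2:9])=[CH2:8]` carries fluorine on C3 and ends in the methylene carbons C9 and C8. Its partner `O=C1OCC[C:5]1=[CH2:2]` is a five-membered lactone whose ring carbon C5, next to the carbonyl group, bears the methylene carbon C2 outside the ring.

Two bonds form: C9-C2 is a new bond between two methylene ends, and C8-C5 is a new bond to a carbon that already has two ring neighbours. C9-C1, C3-C8 and C2-C5 each drop to a single bond, and C1-C3 rises to a double bond. C5 then belongs to both the lactone and the new cyclohexene, so the product `O=C1OCC[C@]12CCC=C(F)C2` is a spiro compound with fluorine on the remaining double bond.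

The saddle point and the minima on both sides were optimised at B3LYP-D3(BJ)/def2-SVP in the gas phase; every other level treated below is a single point on those geometries. Two questions are open. By how much does the barrier of this one step differ when the level is exchanged? And how high is it at each level?

As to the convention, what follows is electronic energy at B3LYP-D3(BJ)/def2-SVP in the gas phase wherever nothing else is named, with each barrier counted from the separated molecules.

The shifts come before the barriers, beginning with the level that keeps the name of the functional. Set against B3LYP-D3(BJ)/def2-SVP, B3LYP-D3(BJ)/6-31G(d)//B3LYP-D3(BJ)/def2-SVP moves the barrier, counted from the separated molecules, by 0.4 kcal/mol, which counts as about the same, both in electronic energy in the gas phase. Next comes a level with another functional and another basis set. Set against B3LYP-D3(BJ)/def2-SVP, M06-2X/def2-TZVP//B3LYP-D3(BJ)/def2-SVP raises the barrier, counted from the separated molecules, by 6.1 kcal/mol, both in electronic energy in the gas phase. For the remaining level, set against B3LYP-D3(BJ)/def2-SVP, ωB97X-D/def2-TZVP//B3LYP-D3(BJ)/def2-SVP raises the barrier, counted from the separated molecules, by 7.5 kcal/mol, both in electronic energy in the gas phase.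

These statements concern this saddle point and these levels only; which of them is to be trusted is a matter left open. For the barriers themselves, in the same sequence of levels, on the geometries optimised at B3LYP-D3(BJ)/def2-SVP, the saddle point's and those of the minima on both sides, the barrier in electronic energy above the separated molecules in the gas phase comes to 13.0 kcal/mol at B3LYP-D3(BJ)/def2-SVP, 12.6 kcal/mol at B3LYP-D3(BJ)/6-31G(d), 19.1 kcal/mol at M06-2X/def2-TZVP and 20.5 kcal/mol at ωB97X-D/def2-TZVP.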